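The ring in which the bonds change has five atoms, and the reaction as drawn contains them all: `[CH:7]#[N+:2][O-:5].FC(F)(F)/[N:1]=[CH:8]/c1ccccc1>>FC(F)(F)[N:1]1[CH:7]=[N:2][O:5][C@H:8]1c1ccccc1`. As drawn, from left to right, this step is a 1,3-dipolar cycloaddition of a nitrile oxide to an imine. Read round the ring, the atoms run N1, C7, N2, O5, C8. On the left, C7 is joined to N2 by a triple bond, N2 carries a formal positive charge and O5 a formal negative one. In the other partner, N1 bears the trifluoromethyl group, C8 bears the phenyl ring, and the two are joined by a double bond. Two bonds form, C7-N1 and O5-C8. N1-C8 drops to a single bond, and C7-N2 is drawn as a double bond in the product, where the formal charges are gone.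

How high is the saddle point between these two ends? And what number answers that question, once the kind of energy is allowed to vary? The saddle point stays the same throughout this discussion; what varies is the quantity attached to it.

A convention comes first: energies are given in electronic energy at ωB97M-V/def2-TZVP//B3LYP-D3(BJ)/def2-SVP in the gas phase, unless something else is named, and a barrier is counted from the separated molecules. On that footing the calculation finds a barrier of 13.4 kcal/mol in electronic energy above the separated molecules at ωB97M-V/def2-TZVP//B3LYP-D3(BJ)/def2-SVP in the gas phase.

The bare electronic energy is the starting point of the series. Zero-point energy is the next term, and with it the step has a barrier of 14.5 kcal/mol in electronic energy with zero-point energy above the separated molecules at ωB97M-V/def2-TZVP//B3LYP-D3(BJ)/def2-SVP in the gas phase. Enthalpy comes next, and going from electronic energy to enthalpy at B3LYP-D3(BJ)/def2-SVP in the gas phase moves the barrier, counted from the separated molecules, by 0.2 kcal/mol, which counts as about the same. The corresponding figure for the step is a barrier of 13.6 kcal/mol in enthalpy above the separated molecules at ωB97M-V/def2-TZVP//B3LYP-D3(BJ)/def2-SVP in the gas phase.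

Free energy is the following kind, and here going from electronic energy to free energy (harmonic, 1 atm) at B3LYP-D3(BJ)/def2-SVP in the gas phase raises the barrier, counted from the separated molecules, by 12.5 kcal/mol. The saddle point then stands at a barrier of 25.9 kcal/mol in free energy (harmonic, 1 atm) above the separated molecules at ωB97M-V/def2-TZVP//B3LYP-D3(BJ)/def2-SVP in the gas phase.

The treatment of low modes after Grimme places the entropy of each vibration between that of a harmonic oscillator and that of a free rotor, and the softer the vibration, the closer to the rotor, while zero-point energy and enthalpy stay harmonic. Treated this way, the step has a barrier of 26.4 kcal/mol in free energy (low modes after Grimme, 1 atm) above the separated molecules at ωB97M-V/def2-TZVP//B3LYP-D3(BJ)/def2-SVP in the gas phase.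

The standard state is the remaining choice. With the harmonic treatment the calculation has a barrier of 24.0 kcal/mol in free energy (harmonic, 1 M) above the separated molecules at ωB97M-V/def2-TZVP//B3LYP-D3(BJ)/def2-SVP in the gas phase. With the low modes after Grimme it has a barrier of 24.5 kcal/mol in free energy (low modes after Grimme, 1 M) above the separated molecules at ωB97M-V/def2-TZVP//B3LYP-D3(BJ)/def2-SVP in the gas phase.

What remains is the end of the path, where the five-membered ring is closed. The step shows a reaction energy in electronic energy between the minima at the two ends of the path at B3LYP-D3(BJ)/def2-SVP in the gas phase that comes to -26.7 kcal/mol. The path ends with a reaction energy in electronic energy between the minima at the two ends of the path at ωB97M-V/def2-TZVP//B3LYP-D3(BJ)/def2-SVP in the gas phase that comes to -33.8 kcal/mol.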